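The question: how high is the barrier of this step, and which number does "the barrier" stand for?

The step as drawn is `COc1ccccc1[C:9]#[N+:5][O-:6].O=C[C:1](Cl)=[CH2:7]>>COc1ccccc1[C:9]1=[N:5][O:6][C@@:1](Cl)(C=O)[CH2:7]1`. C9 carries an ortho-methoxyphenyl group and is bonded to N5, which is bonded to O6. In the alkene, C1 carries a chlorine atom and a formyl group, while C7 is a bare methylene end. Two bonds form, C9-C7 and O6-C1. C7-C1 drops to a single bond, and C9-N5 drops from a triple to a double bond. The product holds a ring of five atoms: C9, N5, O6, C1 and C7.

The step drawn here, read from left to right, is a 1,3-dipolar cycloaddition of a nitrile oxide to an alkene.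

The path in question is the s-cis one, with the oxygen of the carbonyl group on the same side of its bond to C1 as the double bond C7-C1. One would expect the formyl group and the chlorine atom to withdraw electron density from the alkene, which should bring the barrier down relative to an unactivated alkene. The forecaster reasoned that the s-cis arrangement kept the conjugation intact and that delocalization into the formyl group should ease the transition state. The forecaster expected the step to run downhill because the new sigma bonds should outweigh the conjugation lost by the formyl group.

For the numbers, here the level is ωB97M-V/def2-TZVP//B3LYP-D3(BJ)/def2-SVP in the gas phase, energies are told in electronic energy and a barrier is measured from the separated molecules, save where something else is named. The calculation gives a 10.5 kcal/mol barrier at ωB97M-V/def2-TZVP//B3LYP-D3(BJ)/def2-SVP in the gas phase, in electronic energy, above the separated molecules. The blind forecast of 11.0 kcal/mol for the barrier in electronic energy above the separated molecules at ωB97M-V/def2-TZVP//B3LYP-D3(BJ)/def2-SVP in the gas phase turned out 0.5 kcal/mol too high, which counts as a hit.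

The same saddle point can be quoted in other kinds of energy. Zero-point energy brings an 11.3 kcal/mol barrier at ωB97M-V/def2-TZVP//B3LYP-D3(BJ)/def2-SVP in the gas phase, in electronic energy with zero-point energy, above the separated molecules. Enthalpy brings a 10.9 kcal/mol barrier at ωB97M-V/def2-TZVP//B3LYP-D3(BJ)/def2-SVP in the gas phase, in enthalpy, above the separated molecules. The barrier, counted from the separated molecules, moves by 0.4 kcal/mol when enthalpy takes the place of electronic energy at B3LYP-D3(BJ)/def2-SVP in the gas phase: the two values count as about the same. Free energy brings a 24.0 kcal/mol barrier at ωB97M-V/def2-TZVP//B3LYP-D3(BJ)/def2-SVP in the gas phase, in free energy (harmonic, 1 atm), above the separated molecules. The barrier, counted from the separated molecules, rises by 13.5 kcal/mol when free energy (harmonic, 1 atm) takes the place of electronic energy at B3LYP-D3(BJ)/def2-SVP in the gas phase. The low modes treated after Grimme give a 25.0 kcal/mol barrier at ωB97M-V/def2-TZVP//B3LYP-D3(BJ)/def2-SVP in the gas phase, in free energy (low modes after Grimme, 1 atm), above the separated molecules.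

The standard state names the reference to which a free energy refers, a fixed molar concentration for dissolved species in place of a fixed gas pressure. The molar standard state brings a 22.1 kcal/mol barrier at ωB97M-V/def2-TZVP//B3LYP-D3(BJ)/def2-SVP in the gas phase, in free energy (harmonic, 1 M), above the separated molecules, and with the Grimme low modes a 23.1 kcal/mol barrier at ωB97M-V/def2-TZVP//B3LYP-D3(BJ)/def2-SVP in the gas phase, in free energy (low modes after Grimme, 1 M), above the separated molecules.

Where does the step lead? The two sides show a reaction energy of -50.3 kcal/mol at ωB97M-V/def2-TZVP//B3LYP-D3(BJ)/def2-SVP in the gas phase, in electronic energy, between the separate, relaxed molecules of the two sides. The blind forecast of -45.0 kcal/mol for the reaction energy in electronic energy between the separate, relaxed molecules of the two sides at ωB97M-V/def2-TZVP//B3LYP-D3(BJ)/def2-SVP in the gas phase turned out 5.3 kcal/mol too high. The path has a reaction energy of -41.2 kcal/mol at ωB97M-V/def2-TZVP//B3LYP-D3(BJ)/def2-SVP in the gas phase, in electronic energy, between the minima at the two ends of the path. The path also shows a reaction energy of -31.4 kcal/mol at B3LYP-D3(BJ)/def2-SVP in the gas phase, in electronic energy, between the minima at the two ends of the path.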